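The bonds to be made and broken are read from the drawn reaction `CC(=O)[N-:4]/[N+:6](C)=[N:7]/C.CC[C:1]#[CH:3]>>CC[C:1]1=[CH:3][N:7](C)[N:6](C)[N:4]1C(C)=O`. The step drawn here, read from left to right, is a 1,3-dipolar cycloaddition of an azimine to an alkyne. Two bonds have to be made, N7-C3 and N4-C1, and none is drawn as broken outright. The azimine `C/[N:7]=[N+:6](\C)[N-:4]C(C)=O` is an open chain of three nitrogens, N4, N6 and N7. Its end atom N4 carries an acetyl group and the formal negative charge; the middle atom N6 carries a methyl group and the formal positive charge; the other end atom N7 carries a methyl group and is drawn double-bonded to N6. The alkyne `[CH:3]#[C:1]CC` has a terminal C3, which bears one hydrogen, and an internal C1, which bears an ethyl group. N7-N6 drops to a single bond, and C3-C1, a triple bond in the alkyne, is a double bond in the product `CC[C:1]1=[CH:3][N:7](C)[N:6](C)[N:4]1C(C)=O`. That product is a neutral five-membered ring of three nitrogens and two carbons, with the formal charges of N4 and N6 gone. No structure was relaxed in a solvent model: each such model acts on the gas-phase geometries as they are; one level serves throughout, B3LYP-D3(BJ)/def2-SVP, and the energies are electronic; a barrier is counted from the separated molecules. The barrier of this step is 8.4 kcal/mol in a conductor-like polarizable continuum model of acetonitrile, 7.7 kcal/mol in the SMD (solvation model based on density) continuum model of acetonitrile, a shift of -0.7 kcal/mol with the change of model. In the class as counted, 418 steps, the median of the shifts is -1.0 kcal/mol, and -1.5 kcal/mol to -0.5 kcal/mol is the span of eight in ten; this step, itself counted, lies within that span. With a further step of the class in view, the estimate of the barrier in the SMD model of acetonitrile is the value in the conductor-like model of acetonitrile less 1.0 kcal/mol, plus or minus 0.5 kcal/mol (so far does the span reach from its median); what the margin covers is the shift's spread among the counted steps, not a model's error. This step's barrier by the rule is 8.4 kcal/mol less 1.0 kcal/mol, which is 7.4 kcal/mol; the barrier computed in the SMD model of acetonitrile is 7.7 kcal/mol, so that 0.3 kcal/mol lies between the two, inside the margin; without the 1.0 kcal/mol of the rule the gap is 0.7 kcal/mol.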